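Look with me at what sits on the reacting atoms in this reaction: `CC[N:2]=[N+:3]=[N-:7].C[C:6]#[C:8]c1cccnc1>>CC[n:2]1[n:3][n:7][c:6](C)[c:8]1-c1cccnc1`. As drawn, from left to right, this step is a 1,3-dipolar cycloaddition of an azide to an alkyne. What are the two molecules? The left one is ethyl azide, a chain of three nitrogens: N2 carries the ethyl group, N3 in the middle has a formal positive charge, and N7 at the end has a formal negative charge and no substituent. The right one is an alkyne whose two triple-bonded carbons are both substituted: C6 carries a methyl group, and C8 carries a pyridine ring, joined through a ring carbon with one carbon between it and the ring nitrogen. Which bonds are new? N2-C8 forms, joining the nitrogen with the ethyl group to the carbon with the pyridine ring, and N7-C6 forms, joining the bare end nitrogen to the carbon with the methyl group. What becomes of the old bonds? N2-N3, a double bond in the azide, drops to a single bond. C8-C6, triple in the alkyne, becomes a ring bond of the triazole, whose five ring atoms are three nitrogens and two carbons. The structures are the gas-phase ones throughout, and a solvent model is laid on them in single-point calculations; as its zero a barrier has the separated molecules; barriers are told in electronic energy, at B3LYP-D3(BJ)/def2-SVP. In a conductor-like polarizable continuum model of acetonitrile this step's barrier is 16.7 kcal/mol; in the SMD (solvation model based on density) continuum model of acetonitrile it is 16.2 kcal/mol: the change of model shifts the barrier by -0.5 kcal/mol. Taking the 465 counted steps of the class together, the median of the shifts is -1.1 kcal/mol, and -1.3 kcal/mol to -0.8 kcal/mol is the span of eight in ten; this step belongs to those counted and lies above that span. For a further step that belongs to this class, to get the barrier in the SMD model of acetonitrile, take 1.1 kcal/mol off the one in the conductor-like model of acetonitrile, plus or minus 0.3 kcal/mol, the farthest that the span runs from its median; the margin is on the shift alone, not on how true either model is. Worked through for this step, 16.7 kcal/mol less 1.1 kcal/mol equals 15.6 kcal/mol, beside 16.2 kcal/mol computed in the SMD model of acetonitrile; the two lie 0.6 kcal/mol apart, outside the margin; the barrier in the conductor-like model of acetonitrile, left as it is, lies 0.5 kcal/mol from the value computed in the SMD model of acetonitrile: nearer than the rule's estimate.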